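How much of the one new bond in this step exists by the time the system stands at its transition state?

The structures come before any answer: `CC[N+:8](=[CH2:2])[C-:9](C#N)[C:4](C1CCCC1)=[O:1]>>CC[N:8]1[CH2:2][O:1][C:4](C2CCCC2)=[C:9]1C#N`. The step drawn here, read from left to right, is a ring closure of an acyl azomethine ylide to a 4-oxazoline.

What does the drawing demand? On the left, C2 is a methylene end, double-bonded to N8. N8 carries an ethyl group and a formal positive charge. C9 carries a formal negative charge and a cyano group, and it is joined to C4, the carbonyl carbon, which also bears the cyclopentyl ring. On the right both formal charges are gone, and a new five-membered ring holds one nitrogen, one oxygen and three carbons.

One bond has to form: C2-O1 closes the ring. No bond breaks outright, yet the rest of the skeleton must be redrawn. N8-C2 drops to a single bond, C4-O1 drops to a single bond, and C9-C4 rises to a double bond.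

That leaves several things to be known. How long is the new contact at the saddle point? How much bonding does it carry there? Have the three neighbouring bonds moved as well, and does the path pass through any separate stages? Where does the saddle point lie between the two ends?

Start with geometry. The optimised saddle point has a C2-O1 distance of 2.01 Å at the transition state, set beside a C2-O1 distance of 1.46 Å at the product end of the path.

Distance alone does not tell how much bond exists, and a measure is needed here: by bond order is meant the Wiberg bond order in the IAO basis, by charge the IAO charge, at B3LYP-D3(BJ)/def2-SVP. The new contact shows a C2-O1 bond order of 0.39 at the transition state, and C2-O1 has covered 36% of the way to its product bond order.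

And the three neighbours? The same structure carries an N8-C2 bond order of 1.44, a C4-O1 bond order of 1.45 and a C9-C4 bond order of 1.33.

Now the place on the path and its shape: the transition state is early, and along the path the bonds change in one stage.

What happens to the charge on the two atoms that meet? The methylene end goes from -0.19 e on C2 at the reactant end of the path to -0.02 e on C2 at the transition state. The oxygen end goes from -0.47 e on O1 at the reactant end of the path to -0.43 e on O1 at the transition state.

Only the energies remain open. Here the level is ωB97M-V/def2-TZVP//B3LYP-D3(BJ)/def2-SVP in the gas phase, energies are told in electronic energy and a barrier is measured from the minimum at the reactant end of the path, save where something else is named.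

How high is the climb? The calculation gives a 6.6 kcal/mol barrier at ωB97M-V/def2-TZVP//B3LYP-D3(BJ)/def2-SVP in the gas phase, in electronic energy, above the minimum at the reactant end of the path.

And where does the step end? It closes with a -9.1 kcal/mol reaction energy at ωB97M-V/def2-TZVP//B3LYP-D3(BJ)/def2-SVP in the gas phase, in electronic energy, between the minima at the two ends of the path.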